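Read from the drawing, the reaction `CC(=O)c1ccc([C@:3]2(C)[CH2:5][C:2](=O)[O:8]2)cc1>>CC(=O)c1ccc([C:3](C)=[CH2:5])cc1.O=[C:2]=[O:8]` has a four-membered ring of C3, C5, C2 and O8 on its left side, with a methyl group and a para-acetylphenyl group on C3 and an exocyclic carbonyl oxygen on C2. The step drawn here, read from left to right, is a loss of carbon dioxide from a beta-lactone ([2+2] cycloreversion to an alkene). The left side is one molecule, `CC(=O)c1ccc([C@:3]2(C)[CH2:5][C:2](=O)[O:8]2)cc1`, in which the benzene ring is joined to the lactone ring through C3. The right side is two molecules: the alkene `[CH2:5]=[C:3](C)c1ccc(C(C)=O)cc1`, which keeps the acetyl-bearing benzene ring, and carbon dioxide, `O=[C:2]=[O:8]`. C3 bears no hydrogen, and C5, a methylene carbon, is the one ring atom that does. Two bonds of the ring break: C5-C2, between the methylene carbon and the carbonyl carbon, and C3-O8, between the aryl-bearing carbon and the ring oxygen. These are opposite sides of the ring, which leaves C3 with C5 in one product and C2 with O8 in the other. C5-C3 rises to a double bond, the alkene of the product, with C5 as its methylene end. O8-C2 rises to a double bond, and C2 becomes the central carbon of carbon dioxide. Each of these double bonds stands between atoms already bonded in the ring. C3 is a stereocentre as drawn on the left; on the right it is an alkene carbon and carries no stereo mark.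

The class is one in which one molecule becomes two; a single level serves throughout, B3LYP-D3(BJ)/def2-SVP in the gas phase, for geometries and harmonic frequencies too; both reaction energies are taken between the separate, relaxed molecules of the two sides, the reactant side's energy being taken off the product side's; free energies are for ideal gases at 298.15 K, each species at 1 atm. The correction of this step is -13.4 kcal/mol: its reaction energy is -8.7 kcal/mol in electronic energy and -22.1 kcal/mol in free energy. -11.9 kcal/mol is the entropy term by itself: splitting one molecule into two trades vibration for translation and rotation; zero-point energy and thermal enthalpy make up the other -1.5 kcal/mol of the correction. Taking every class together, over 8,144 computed steps in which one molecule becomes two, none larger than 24 non-hydrogen atoms, -15.1 kcal/mol is the median correction, and from -17.1 kcal/mol to -13.3 kcal/mol lie four in five; a step of an unknown class can go by this: take 15.1 kcal/mol off its electronic reaction energy, give or take 2.0 kcal/mol. The margin is too narrow for some kinds of splitting, though, which take off about 18 kcal/mol. Narrowed to this class (172 counted steps) the median correction is -13.4 kcal/mol and four in five fall between -14.3 kcal/mol and -13.1 kcal/mol; this step lies inside that range. For a further step of the class: take 13.4 kcal/mol off its electronic reaction energy to obtain the one in free energy; margin 0.9 kcal/mol, that range's farthest reach from its median; it is the correction's spread that the margin measures: how accurate the reaction energy is at this level is another matter. On this step the coarser rule gives -23.8 kcal/mol against -22.1 kcal/mol computed: 1.7 kcal/mol apart, inside the coarser rule's margin of 2.0 kcal/mol. The class's rule on this step: -8.7 kcal/mol less 13.4 kcal/mol gives -22.1 kcal/mol, which is the computed value to the tenth; here the class's rule comes nearer.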